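Reading the drawing: `O=c1o[cH:5][cH:6][cH:3][cH:2]1.CC(=O)[C:8](C)=[CH2:7]>>CC(=O)[C@:8]1(C)[C@H:5]2OC(=O)[C@H:2]([CH:3]=[CH:6]2)[CH2:7]1`. On the ring, C2 sits next to the ring carbonyl carbon and C5 sits next to the ring oxygen, with C3 and C6 between them. On the alkene, C8 carries a methyl group and an acetyl group, and C7 is a methylene end with two hydrogens.

As drawn, from left to right, this step is a Diels-Alder reaction of a 2-pyrone with an alkene.

Two bonds form: C2-C7 and C5-C8. C2-C3 drops to a single bond, C6-C5 drops to a single bond and C7-C8 drops to a single bond, while C3-C6 rises to a double bond. In the product, the ring oxygen and the carbonyl group form a bridge between C2 and C5. The transition state has the s-cis shape: the oxygen of the carbonyl group on C8 stands on the same side of its bond to C8 as the double bond C7-C8.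

The saddle point and the minima on both sides were optimised at B3LYP-D3(BJ)/def2-SVP. Every other level here is a single-point energy on those structures. What barrier does each level assign to this saddle point? What reaction energy does each assign to the step? And how far does each barrier stand from the one at the geometry's own level?

The level is B3LYP-D3(BJ)/def2-SVP in the gas phase and the energies are given in electronic energy, unless something else is named; a barrier is counted from the separated molecules. The starting number is a barrier of 13.3 kcal/mol at B3LYP-D3(BJ)/def2-SVP in the gas phase, in electronic energy, above the separated molecules. The single points open with a barrier of 25.3 kcal/mol at B3LYP/6-31G(d)//B3LYP-D3(BJ)/def2-SVP in the gas phase, in electronic energy, above the separated molecules. Then come two levels that differ only in basis set. One of this pair yields a barrier of 14.2 kcal/mol at M06-2X/6-31G(d)//B3LYP-D3(BJ)/def2-SVP in the gas phase, in electronic energy, above the separated molecules. Its partner yields a barrier of 15.3 kcal/mol at M06-2X/6-311+G(d,p)//B3LYP-D3(BJ)/def2-SVP in the gas phase, in electronic energy, above the separated molecules. Two levels remain. The calculation at the first of them comes to a barrier of 18.4 kcal/mol at ωB97X-D/6-311+G(d,p)//B3LYP-D3(BJ)/def2-SVP in the gas phase, in electronic energy, above the separated molecules. The list of barriers closes with a barrier of 18.2 kcal/mol at ωB97M-V/def2-TZVP//B3LYP-D3(BJ)/def2-SVP in the gas phase, in electronic energy, above the separated molecules.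

Now the whole step, from the two molecules to the bridged product, in the same order of levels. The geometry's own level returns a reaction energy of -22.0 kcal/mol at B3LYP-D3(BJ)/def2-SVP in the gas phase, in electronic energy, between the separate, relaxed molecules of the two sides. The opening single point has a reaction energy of -11.4 kcal/mol at B3LYP/6-31G(d)//B3LYP-D3(BJ)/def2-SVP in the gas phase, in electronic energy, between the separate, relaxed molecules of the two sides. The pair comes to a reaction energy of -29.6 kcal/mol at M06-2X/6-31G(d)//B3LYP-D3(BJ)/def2-SVP in the gas phase, in electronic energy, between the separate, relaxed molecules of the two sides, and then to a reaction energy of -27.3 kcal/mol at M06-2X/6-311+G(d,p)//B3LYP-D3(BJ)/def2-SVP in the gas phase, in electronic energy, between the separate, relaxed molecules of the two sides. The remaining two levels give a reaction energy of -26.9 kcal/mol at ωB97X-D/6-311+G(d,p)//B3LYP-D3(BJ)/def2-SVP in the gas phase, in electronic energy, between the separate, relaxed molecules of the two sides, and then a reaction energy of -27.9 kcal/mol at ωB97M-V/def2-TZVP//B3LYP-D3(BJ)/def2-SVP in the gas phase, in electronic energy, between the separate, relaxed molecules of the two sides.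

Back to the saddle point, with each barrier held against the geometry's own level, in the same order again. For the level that opened the list, set against B3LYP-D3(BJ)/def2-SVP, B3LYP/6-31G(d)//B3LYP-D3(BJ)/def2-SVP raises the barrier, counted from the separated molecules, by 12.0 kcal/mol, both in electronic energy in the gas phase. Within the pair, set against B3LYP-D3(BJ)/def2-SVP, M06-2X/6-31G(d)//B3LYP-D3(BJ)/def2-SVP moves the barrier, counted from the separated molecules, by 0.9 kcal/mol, which counts as about the same, both in electronic energy in the gas phase. For its partner, set against B3LYP-D3(BJ)/def2-SVP, M06-2X/6-311+G(d,p)//B3LYP-D3(BJ)/def2-SVP raises the barrier, counted from the separated molecules, by 2.0 kcal/mol, both in electronic energy in the gas phase. Of the remaining two, set against B3LYP-D3(BJ)/def2-SVP, ωB97X-D/6-311+G(d,p)//B3LYP-D3(BJ)/def2-SVP raises the barrier, counted from the separated molecules, by 5.1 kcal/mol, both in electronic energy in the gas phase. To close the list, set against B3LYP-D3(BJ)/def2-SVP, ωB97M-V/def2-TZVP//B3LYP-D3(BJ)/def2-SVP raises the barrier, counted from the separated molecules, by 4.9 kcal/mol, both in electronic energy in the gas phase.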